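Question: which bonds have to be made and which broken, between which labelled atoms, in `FC(F)(F)[C:5]#[N+:3][O-:9].C[C:1](C)=[CH:2]C=O>>C[C:1]1(C)[C:5](C(F)(F)F)=[N:3][O:9][C@H:2]1C=O`, and what stands at those atoms?

The step drawn here, read from left to right, is a 1,3-dipolar cycloaddition of a nitrile oxide to an alkene.

C5-C1 and O9-C2 have to be made; neither exists on the left. The C5-N3 triple bond drops to a double bond, and the C1-C2 double bond drops to a single bond. The left side holds two molecules. One is the nitrile oxide, in which C5 carries the trifluoromethyl group and is triply bonded to N3, with a formal positive charge on N3 and a formal negative charge on O9. The other is an unsaturated aldehyde, in which C1 carries two methyl groups and C2 carries one hydrogen and the formyl group. The right side holds one neutral molecule, an isoxazoline, with a five-membered ring of C1, C5, N3, O9 and C2, in that order. N3 and O9 carry no formal charge there. C1 now has four carbon neighbours. C2 has C1, O9, the formyl carbon and a hydrogen as neighbours, and it is a stereocentre, drawn with one configuration.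

By reaction energy is meant the difference between the separate, relaxed molecules of the two sides; the two levels differ in how the energy is computed, not in the structures: the geometries are those of B3LYP-D3(BJ)/def2-SVP; the comparison is of electronic energies in the gas phase.

For this step the calculation gives a reaction energy of -32.9 kcal/mol at B3LYP/def2-SVP and of -41.1 kcal/mol at B3LYP-D3(BJ)/def2-SVP, a shift of -8.2 kcal/mol.

Over 1,539 counted steps of this class, the shift has its median at -7.3 kcal/mol; -8.8 kcal/mol to -5.9 kcal/mol holds eight of ten; this step, one of those counted, lies inside that span.

With a further step of this class in hand, its reaction energy at B3LYP/def2-SVP less 7.3 kcal/mol stands for the one at B3LYP-D3(BJ)/def2-SVP, with a margin of 1.5 kcal/mol, as far as that span reaches from the median; what the margin covers is the shift's spread among the counted steps, not the error of either level.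

On this step: -32.9 kcal/mol less 7.3 kcal/mol gives -40.2 kcal/mol; the calculation at B3LYP-D3(BJ)/def2-SVP has -41.1 kcal/mol, 0.9 kcal/mol away, inside the margin. On the same geometries the more reliable ωB97M-V/def2-TZVP gives this step a reaction energy of -50.7 kcal/mol.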